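The chloro member: `C[C@@:6]1([CH:5]=O)[CH:4]=[CH:3][CH:7]=[C:1]1Cl>>C[C:6]1=[C:1](Cl)[CH:7]=[CH:3][C@H:4]1[CH:5]=O`. The 4-pyridyl member: `C[C@:6]1([CH:5]=O)[CH:4]=[CH:3][CH:7]=[C:1]1c1ccncc1>>C[C:6]1=[C:1](c2ccncc2)[CH:7]=[CH:3][C@@H:4]1[CH:5]=O`. The two reactions drawn here belong to one class: read from left to right, each is a [1,5]-sigmatropic shift of an acyl group around a cyclopentadiene ring.

One change separates the two structures: C1 carries a chlorine atom in the chloro member and a 4-pyridyl ring in the 4-pyridyl member, that ring being six-membered, with one nitrogen, and joined to C1 through the carbon opposite that nitrogen. The ring and the reacting atoms carry the same labels in both. Each reactant is a cyclopentadiene with ring atoms C6, C4, C3, C7 and C1, drawn with double bonds at C4-C3 and C7-C1. C6 is the saturated ring carbon; it bears a methyl group and the formyl group whose carbon is C5. In both members C5-C4 forms and C5-C6 breaks: the formyl group passes from C6 to its ring neighbour C4. Around the ring, C6-C1 rises to a double bond and C3-C7 rises to a double bond, while C4-C3 and C7-C1 each drop to a single bond. The changed group stands on C1, directly bonded to C6, the atom that loses C5; C1 itself forms and breaks no bond to C5. Each product is again a cyclopentadiene, with C4 as the saturated ring carbon, holding its hydrogen and the formyl group, and with the methyl group still on C6.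

The zero of both barriers is the reactant at its lowest located minimum; a gap is called only where it is larger than 1.0 kcal/mol; each structure is the one optimised in the gas phase, with the solvent model added by a single-point calculation; the kind of energy and the level stay the same throughout: electronic energy, at B3LYP-D3(BJ)/def2-SVP. For the chloro member the barrier in the gas phase is 14.0 kcal/mol, for the 4-pyridyl member it is 15.2 kcal/mol; between the two lies a gap of 1.2 kcal/mol, the chloro member being the lower. In a conductor-like polarizable continuum model of acetonitrile one finds a barrier of 14.3 kcal/mol for the chloro member and of 15.6 kcal/mol for the 4-pyridyl member: the two lie 1.3 kcal/mol apart, and the chloro member has the lower barrier. The change from the gas phase to the conductor-like model of acetonitrile moves the chloro member's barrier by +0.3 kcal/mol and the 4-pyridyl member's by +0.4 kcal/mol; the gap between the two, counted as the 4-pyridyl member's barrier less the chloro member's, changes from +1.2 kcal/mol to +1.3 kcal/mol, by 0.1 kcal/mol. Among 119 counted pairs that 98 reactions of the class form, a gap moves by 0.3 kcal/mol in the median where a barrier moves by 0.4 kcal/mol (sizes alone), and by 0.7 kcal/mol or less in eight pairs of ten; of the 33 pairs with a called gap in the gas phase the order is the same in the conductor-like model of acetonitrile for 28, the other way round for none and too close to call for 5; this pair is one of those counted. With a further pair of the class in view, take the gap in the gas phase as the estimate of the gap in the conductor-like model of acetonitrile, usually to within 0.7 kcal/mol; the barriers themselves move somewhat further: 0.4 kcal/mol in the median against 0.3 kcal/mol, less than twice as far; how true the continuum model is lies outside these numbers. This pair's gap moves by 0.1 kcal/mol, within the allowance of 0.7 kcal/mol; the pair's order holds: the chloro member has the lower barrier in the gas phase and in the conductor-like model of acetonitrile.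

How often such an estimate holds was counted on some computed cases of the class; for further cases it may hold less often.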